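Student: In `C[C:4](C)=[N:1][CH:2](C)C.[NH:3]=[CH2:7]>>C[C:4](C)([N:1]=[C:2](C)C)[CH2:7][NH2:3]`, how do two molecules become one when a hydrogen has to change places as well?

Tutor: Which bonds change, and how far has each of them come at the saddle point? Read the structures side by side. One reactant, `C[C:4](C)=[N:1][CH:2](C)C`, has a nitrogen, N1, double-bonded to C4, which carries two methyl groups. On its other side N1 is singly bonded to C2, which carries two methyl groups and the hydrogen H2. The other reactant, `[CH2:7]=[NH:3]`, is a methylene carbon, C7, double-bonded to N3, which bears one hydrogen. In the product, `C[C:2](C)=[N:1][C:4](C)(C)[CH2:7][NH2:3]`, C4 is bonded to C7 and the former H2 sits on N3. So C4-C7 forms, N3-H2 forms, and C2-H2 breaks. The double bonds are redrawn too: C7-N3 drops to a single bond, C4-N1 drops to a single bond, and C2-N1 rises to a double bond. Count the atoms involved: C4, N1, C2, H2, N3 and C7 make a ring of six at the transition state.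

How close are the reacting atoms in that ring? The optimised saddle point has C4-C7 at 2.30 Å and N3-H2 at 1.27 Å and C2-H2 at 1.42 Å at the transition state.

Distances of different kinds of bond are awkward to compare, and bond orders help; by bond order is meant the Wiberg bond order in the IAO basis, by charge the IAO charge, at B3LYP-D3(BJ)/def2-SVP on the data set's geometries. Where does the hydrogen stand between its two partners? The calculation gives a bond order of 0.38 for C2-H2 at the transition state and a bond order of 0.50 for N3-H2, and C2-H2 and N3-H2 are about equally far along at the transition state. And the new carbon-carbon bond? For this pair, the bond order of C4-C7 at the transition state, 0.30, is smaller than that of N3-H2, 0.50. Measured as a share of each bond's whole change, C4-C7 has made 33% of its change in bond order at the transition state, and at the transition state, C4-C7 is less advanced than C2-H2. Does the saddle point look like one side or the other? Averaged, the three forming and breaking bonds have made 49% of their change in bond order on average at the transition state, and this is a central transition state.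

What about the three bonds to nitrogen that are redrawn? The calculation finds a bond order of 1.53 for C4-N1 at the transition state, a bond order of 1.53 for C7-N3 and a bond order of 1.31 for C2-N1.

Now the energies, with one convention to fix beforehand: unless something else is named, an energy here is an electronic energy at B3LYP-D3/TZVP in the gas phase, and a barrier is counted from the separate reactants, each as the data set optimised it on its own. Bond orders and charges are ours, at B3LYP-D3(BJ)/def2-SVP on the geometries of the RGD1 data set; the energies are that set's own, at B3LYP-D3/TZVP; the set assigned the saddle point to this reaction with a trained classifier, and it reports no path followed from it at a DFT level. How high is the climb? The calculation gives a 31.9 kcal/mol barrier in electronic energy at B3LYP-D3/TZVP in the gas phase (above the separate reactants, each as the data set optimised it on its own). How do the two sides compare? The calculation gives a -16.5 kcal/mol reaction energy in electronic energy at B3LYP-D3/TZVP in the gas phase (between the molecules of the two sides, each as the data set optimised it on its own). And for the way back, the calculation gives a 48.5 kcal/mol reverse barrier in electronic energy at B3LYP-D3/TZVP in the gas phase (above the product as the data set optimised it on its own).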